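`C/[N+:6]([CH2-:2])=[CH:5]/C.C/[CH:1]=[CH:9]/CC#N`

Student: What happens, bond by bond, when these two molecules react?

Tutor: Start with the ring of atoms in which the bonds change. It has five members, C5, C1, C9, C2 and N6, and those are the atoms to keep in mind from here on. Now write the reaction down as drawn, with those labels on it: `C/[N+:6]([CH2-:2])=[CH:5]/C.C/[CH:1]=[CH:9]/CC#N>>C[N:6]1[CH2:2][C@@H:9](CC#N)[C@H:1](C)[C@H:5]1C`. As drawn, from left to right, this step is a 1,3-dipolar cycloaddition of an azomethine ylide to an alkene.

Take the molecule on the left by itself, `[CH2-:2]/[N+:6](C)=[CH:5]\C`. N6 carries a formal positive charge and is joined to C2, C5 and a methyl group. C2 is a methylene end with a formal negative charge, and a single bond links it to N6. C5 is linked to N6 by a double bond, and it bears a methyl group and one hydrogen. So the chain of C2, N6 and C5 is where the reacting atoms of this molecule lie. In the other molecule, `C/[CH:1]=[CH:9]/CC#N`, C1 and C9 share a carbon-carbon double bond. C1 bears a methyl group, and C9 bears a methylene that carries the cyano group.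

The product, `C[C@H:1]1[C@H:9](CC#N)[CH2:2][N:6](C)[C@@H:5]1C`, has a five-membered ring with one nitrogen in it and no formal charges. Reading the two sides against each other, two bonds form: C5-C1 and C2-C9. C5-N6 drops to a single bond, and so does C1-C9.

Now we follow the path from the reactant end toward the product end. Two conventions apply from here on. The charges are IAO charges and the bond orders are of Wiberg's kind, in the IAO basis. Unless something else is named, an energy here is an electronic energy at B3LYP-D3(BJ)/def2-SVP in the gas phase and a barrier is counted from the complex of the two partners.

Where does the transition state lie? The transition state lies at 37% of the stretch of the path in which the bonds change.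

How far have C5-C1 and C2-C9 come at that point? Early or late is judged here by the bond orders: on average the two forming bonds have come 26% of their way at the transition state (early under 40%, late over 60%), which makes it early; the place on the way, in per cent of the stretch, is a second measure.

How high is the transition state? The calculation finds a barrier that comes to 6.6 kcal/mol in electronic energy above the complex of the two partners at B3LYP-D3(BJ)/def2-SVP in the gas phase. Beside that figure stands a barrier that comes to 8.7 kcal/mol in electronic energy above the complex of the two partners at ωB97M-V/def2-TZVP//B3LYP-D3(BJ)/def2-SVP in the gas phase.

Do C5-C1 and C2-C9 change together, or one after the other? Along the path C5-C1 and C2-C9 change together. Along the path the bonds change in one stage.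

Watch C5-C1 and C2-C9 now, and you see that at 50% of the stretch of the path in which the bonds change, the electronic energy at B3LYP-D3(BJ)/def2-SVP in the gas phase is 4.4 kcal/mol above the complex of the two partners, with C5-C1 at 2.29 Å (bond order 0.43), C2-C9 at 2.30 Å (0.43). Turning again to C5-C1 and C2-C9, we see that at 97% of that stretch the energy is -44.4 kcal/mol, with C5-C1 at 1.70 Å (bond order 0.91), C2-C9 at 1.68 Å (0.93).

The path goes on beyond the point at 97% of that stretch: the energy there is still 14.4 kcal/mol above the minimum at the product end of the path. The calculation gives a -58.8 kcal/mol reaction energy in electronic energy between the minima at the two ends of the path at B3LYP-D3(BJ)/def2-SVP in the gas phase.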